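The forecaster thought first of a strong single bond that would have to open while an alkene slides into it. The reactants are `C#[C:8][C:3](=O)O` and `C[CH:5]=[CH2:4]`, and the product is `C#[C:8][CH:5](C)[CH2:4][C:3](=O)O`. Read off the drawn structures, C3 is the carboxyl carbon and C8 the alkyne carbon attached to it; C4 is the methylene end of the alkene and C5 the carbon that bears the methyl group. Between reactants and product C5-C8 forms, C4-C3 forms, and C3-C8 breaks, while C5-C4 drops to a single bond. The reacting atoms make up a ring of four atoms at the transition state.

The forecaster reasoned that four electrons in such a small array, with no metal and no polar help, should overlap poorly. It reasoned that both partners would need heavy distortion, so the barrier should be very high. The forecaster judged that the energy released overall would be too small to offset this penalty. Two features were expected to soften the estimate. The forecaster thought that the alkynyl carbon should migrate fairly well, because its perpendicular pi system could bridge. It reasoned that the carboxyl carbon should be electrophilic and could accept density from the alkene.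

For the geometry, the forecaster argued that the methylene end should be the nucleophilic and more accessible end of the alkene. It expected this carbon to engage the carboxyl carbon strongly, so that positive character would develop on the methyl-bearing carbon. The forecaster thought that the methyl group would stabilise this character. One new bond was therefore expected to be close to its final length, and the contact to the alkynyl carbon was expected to be much more open. With one new bond almost made, the other partly made and the old bond stretched, the forecaster concluded that the transition state should be central.

Bond orders (Wiberg, IAO basis) and IAO charges are ours, at B3LYP-D3(BJ)/def2-SVP on the geometries of the RGD1 data set. The saddle point and the energies are that set's own: electronic energies at B3LYP-D3/TZVP in the gas phase, each side as the set optimised it, each molecule on its own. The set assigned the saddle point to this reaction with a trained classifier, and it reports no path followed from it at a DFT level.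

The optimised saddle point has C4-C3 at 1.64 Å at the transition state. On this bond between methylene and carboxyl carbon: the forecast of 1.75 Å for C4-C3 was 0.11 Å too long, which counts as a hit. The second new contact appears as C5-C8 at 2.10 Å. The forecast of 2.25 Å for C5-C8 was 0.15 Å too long, which counts as a hit. The bond that breaks stands beside them: C4-C3 at the transition state, 1.64 Å, and C3-C8, 1.64 Å, are about the same. The bond orders give each bond its share of change: C4-C3 has made 78% of its change in bond order at the transition state, and C5-C8 has made 28% of its change in bond order. For the breaking bond, C3-C8 has made 27% of its change in bond order. The alkene bond shows a C5-C4 bond order of 1.14. Over the ring, on average the three forming and breaking bonds stand at 44% of their change in bond order. As to where the saddle point lies, the blind forecast that the transition state would be central holds: the saddle point is central.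

The energies come next. The calculation gives a reaction energy that comes to -29.4 kcal/mol. The back reaction faces a 98.4 kcal/mol reverse barrier above the product. In the forward direction the data set has a barrier above the separate reactants that comes to 69.0 kcal/mol. Against this value, the blind forecast of 88.0 kcal/mol for the barrier was 19.0 kcal/mol too high.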